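`[H]/[N:5]=[N:2]\OC.C[CH:8](C)[CH3:9]`

Six reacting atoms make up the ring at the saddle point of this step, H8, N2, N5, H9, C9 and C8, and a sceptic begins by checking that ring against the drawn reaction, `[H]/[N:5]=[N:2]\OC.C[CH:8](C)[CH3:9]>>C[C:8](C)=[CH2:9].CO[NH:2][NH2:5]`. What does the drawing itself settle? N2 carries a methoxy group and N5 carries a hydrogen of its own. C8 carries two methyl groups and H8, while C9 carries H9 and two further hydrogens. Read from the two sides, H8 has to pass from C8 to N2, and H9 has to pass from C9 to N5. In the same step H8-N2 forms and H9-N5 forms, C8-H8 breaks and C9-H9 breaks. C8-C9 rises to a double bond, and N2-N5 drops to a single bond.

None of that says what the step costs. How high does the saddle point stand above the separated molecules? How far does that height differ from one level of theory to another? The geometries have to be pinned down before either question can be answered. The saddle point and the minima on both sides were optimised at B3LYP-D3(BJ)/def2-SVP, and every other level named here is a single point on those geometries. The terms of each energy need fixing too. What follows is electronic energy at B3LYP-D3(BJ)/def2-SVP in the gas phase wherever nothing else is named, with each barrier counted from the separated molecules.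

The shifts come before the barriers. Begin with B3LYP/def2-SVP: what separates it from the geometry's own level? At B3LYP-D3(BJ)/def2-SVP, in electronic energy, the D3(BJ) dispersion term lowers the barrier, counted from the separated molecules, by 5.7 kcal/mol. And what does going to M06-2X/def2-TZVP do? Going from B3LYP-D3(BJ)/def2-SVP to M06-2X/def2-TZVP//B3LYP-D3(BJ)/def2-SVP, in electronic energy in the gas phase, raises the barrier, counted from the separated molecules, by 8.7 kcal/mol.

Those are differences, and a careful reader still has to see the heights themselves. With the saddle point and the minima on both sides kept as optimised at B3LYP-D3(BJ)/def2-SVP, the barrier in electronic energy above the separated molecules in the gas phase comes to 46.5 kcal/mol at B3LYP-D3(BJ)/def2-SVP, 52.2 kcal/mol at B3LYP/def2-SVP and 55.2 kcal/mol at M06-2X/def2-TZVP.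

One question remains: what lies between the two sides of the reaction, leaving the saddle point aside? The two sides are separated by a reaction energy in electronic energy between the separate, relaxed molecules of the two sides at B3LYP-D3(BJ)/def2-SVP in the gas phase that comes to 18.1 kcal/mol. For the next figure the calculation gives a reaction energy in electronic energy between the separate, relaxed molecules of the two sides at B3LYP/def2-SVP//B3LYP-D3(BJ)/def2-SVP in the gas phase that comes to 17.9 kcal/mol. The last figure is a reaction energy in electronic energy between the separate, relaxed molecules of the two sides at M06-2X/def2-TZVP//B3LYP-D3(BJ)/def2-SVP in the gas phase that comes to 15.6 kcal/mol.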